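`N#CCC(=O)[N:2]=[S@@:5](c1ccccc1)[CH2:8][CH3:3]`

Sulfur S5 of the sulfilimine carries three groups as drawn, a phenyl ring, an ethyl group and the nitrogen N2, in the reaction `N#CCC(=O)[N:2]=[S@@:5](c1ccccc1)[CH2:8][CH3:3]>>[CH2:3]=[CH2:8].N#CCC(=O)[NH:2][S:5]c1ccccc1`. As drawn, from left to right, this step is a syn elimination of a sulfilimine over five centres, the nitrogen taking the beta hydrogen, giving an alkene and a sulfenamide. The ethyl group is joined to S5 through its methylene carbon C8, and its methyl carbon C3 is the beta carbon, bearing H3 and two further hydrogens. N2 is drawn double-bonded to S5 and single-bonded to a carbonyl carbon. That carbonyl carbon belongs to an acyl group whose other side is a methylene carrying a cyano group. N2 bears no hydrogen in the reactant. S5 is a stereocentre, with its configuration specified in the drawing. Two bonds break and one forms. H3-C3 breaks, and H3 passes to N2, where H3-N2 forms. C8-S5 breaks, which detaches the two-carbon unit from sulfur. C3-C8 rises to a double bond, and the two carbons leave as ethene. The bond between nitrogen and sulfur is drawn double in the reactant and single in the sulfenamide, where N2 now bears the former H3 and S5 bears just the phenyl ring and N2. Barriers from the reactant at its lowest located minimum, in electronic energy, in the gas phase, on geometries optimised at B3LYP-D3(BJ)/def2-SVP. At B3LYP-D3(BJ)/def2-SVP this step's barrier is 25.5 kcal/mol, at ωB97M-V/def2-TZVP 36.2 kcal/mol: a move by +10.7 kcal/mol. In its class, 95 steps computed alike, the same change comes to +11.3 kcal/mol in the median and to between +9.9 kcal/mol and +12.2 kcal/mol in eight of ten: this step lies inside that span. For a next step computed alike, put the ωB97M-V/def2-TZVP barrier at the B3LYP-D3(BJ)/def2-SVP barrier plus the class's median, allowance 1.4 kcal/mol: in the class itself that held for eight of ten or more of the steps. Left as they are, this step's two barriers are 10.7 kcal/mol apart; the class's median added gives a sum of 36.8 kcal/mol, 0.6 kcal/mol away: within the allowance. The 95 steps counted include this step.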